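Which bonds have to be made and broken in `C[N-:3][N+:9]#[C:5]C(F)(F)F.Fc1cc(F)cc([C:1]#[N:8])c1>>C[n:3]1[n:9][c:5](C(F)(F)F)[n:8][c:1]1-c1cc(F)cc(F)c1`? The step drawn here, read from left to right, is a 1,3-dipolar cycloaddition of a nitrile imine to a nitrile. You have two bonds to make, C5-N8 and N3-C1, and the drawing shows no bond that breaks outright.

Now look at the partners. What is the nitrile imine `C[N-:3][N+:9]#[C:5]C(F)(F)F`? It is a chain of three atoms, N3, N9 and C5. N3 carries the formal negative charge and a methyl group. N9 stands in the middle and carries the formal positive charge. C5 is joined to N9 by a triple bond and bears a trifluoromethyl group.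

And the nitrile `[N:8]#[C:1]c1cc(F)cc(F)c1`? Its cyano group holds the triple bond N8-C1. C1 is attached to a benzene ring with two fluorine atoms, each meta to the ring carbon that holds the cyano group.

What is new in `C[n:3]1[n:9][c:5](C(F)(F)F)[n:8][c:1]1-c1cc(F)cc(F)c1`? You find a five-membered ring, running N3, N9, C5, N8, C1 and back to N3, in which C5-N9 and N8-C1 are ring bonds, neither drawn triple. C5 now bears the trifluoromethyl group as its one substituent and C1 the difluorophenyl ring, while N3 holds the methyl group and N8 and N9 hold none.

Counted from the separated molecules: electronic energies, gas phase, geometries from B3LYP-D3(BJ)/def2-SVP throughout. Between M06-2X/def2-TZVP and ωB97M-V/def2-TZVP this step's barrier moves by -2.3 kcal/mol: from 10.9 kcal/mol to 8.6 kcal/mol. Among the 39 steps of its class computed alike the median move is -2.0 kcal/mol; between -2.3 kcal/mol and -1.3 kcal/mol lie eight of ten: this step lies at the lower edge of that span. For a next step of this class computed alike, add the class's median to its barrier at M06-2X/def2-TZVP and allow 0.7 kcal/mol either way for the barrier at ωB97M-V/def2-TZVP: of the steps counted, eight of ten or more bear that out. On this step itself the barrier at M06-2X/def2-TZVP lies 2.3 kcal/mol from the one at ωB97M-V/def2-TZVP; the median added brings it to 8.9 kcal/mol, 0.3 kcal/mol away: within the allowance. This step belongs to the 39 steps counted.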